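`C[C@@:9]1(Oc2ccccc2)[CH2:6][O:2][C:1]1=O`

Look at the atoms that carry the change, and you see the whole case. C9 bears a methyl group and a phenoxy group, and it is bonded to the carbonyl carbon C1 and to the methylene carbon C6. O2 links C6 to C1, and the ring is four-membered. Here is the step as drawn: `C[C@@:9]1(Oc2ccccc2)[CH2:6][O:2][C:1]1=O>>C[C:9](Oc1ccccc1)=[CH2:6].O=[C:1]=[O:2]`. The step drawn here, read from left to right, is a loss of carbon dioxide from a beta-lactone ([2+2] cycloreversion to an alkene).

What must happen to the ring? Two bonds break, C9-C1 and C6-O2. On the right-hand side, C9-C6 rises to a double bond, and O2-C1 rises to a double bond in carbon dioxide.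

The saddle point and the minima on both sides were optimised at B3LYP-D3(BJ)/def2-SVP, and every other level here is a single point on those geometries. Throughout, energies are given in electronic energy at B3LYP-D3(BJ)/def2-SVP in the gas phase and a barrier is counted from the reactant at its lowest located minimum, unless something else is named. Two questions are open. What does each other level do to the barrier? And how high does the barrier stand at each level?

Take the shifts, and begin with one functional on its smaller basis set. In electronic energy in the gas phase, the change from B3LYP-D3(BJ)/def2-SVP to M06-2X/6-31G(d)//B3LYP-D3(BJ)/def2-SVP raises the barrier, counted from the reactant at its lowest located minimum, by 7.0 kcal/mol. Now keep that name and change the basis set: in electronic energy in the gas phase, the change from B3LYP-D3(BJ)/def2-SVP to M06-2X/6-311+G(d,p)//B3LYP-D3(BJ)/def2-SVP raises the barrier, counted from the reactant at its lowest located minimum, by 4.2 kcal/mol. Next comes another functional on that same basis set: in electronic energy in the gas phase, the change from B3LYP-D3(BJ)/def2-SVP to ωB97X-D/6-311+G(d,p)//B3LYP-D3(BJ)/def2-SVP raises the barrier, counted from the reactant at its lowest located minimum, by 2.9 kcal/mol. The series closes with one further functional and its own basis set: in electronic energy in the gas phase, the change from B3LYP-D3(BJ)/def2-SVP to ωB97M-V/def2-TZVP//B3LYP-D3(BJ)/def2-SVP raises the barrier, counted from the reactant at its lowest located minimum, by 3.2 kcal/mol.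

Now the barriers themselves, in the same order. The calculation starts from a barrier of 42.8 kcal/mol above the reactant at its lowest located minimum, in electronic energy at B3LYP-D3(BJ)/def2-SVP in the gas phase. The opening entry of the series is a barrier of 49.8 kcal/mol above the reactant at its lowest located minimum, in electronic energy at M06-2X/6-31G(d)//B3LYP-D3(BJ)/def2-SVP in the gas phase. Beside it you have a barrier of 47.0 kcal/mol above the reactant at its lowest located minimum, in electronic energy at M06-2X/6-311+G(d,p)//B3LYP-D3(BJ)/def2-SVP in the gas phase. The third entry is a barrier of 45.7 kcal/mol above the reactant at its lowest located minimum, in electronic energy at ωB97X-D/6-311+G(d,p)//B3LYP-D3(BJ)/def2-SVP in the gas phase. The series ends with a barrier of 46.0 kcal/mol above the reactant at its lowest located minimum, in electronic energy at ωB97M-V/def2-TZVP//B3LYP-D3(BJ)/def2-SVP in the gas phase.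

What about the two sides of the step as a whole? The computed starting entry here is a reaction energy of -15.8 kcal/mol between the separate, relaxed molecules of the two sides, in electronic energy at B3LYP-D3(BJ)/def2-SVP in the gas phase. In the same order of levels, you then read a reaction energy of -11.0 kcal/mol between the separate, relaxed molecules of the two sides, in electronic energy at M06-2X/6-31G(d)//B3LYP-D3(BJ)/def2-SVP in the gas phase. After that stands a reaction energy of -16.8 kcal/mol between the separate, relaxed molecules of the two sides, in electronic energy at M06-2X/6-311+G(d,p)//B3LYP-D3(BJ)/def2-SVP in the gas phase. The third entry is a reaction energy of -17.0 kcal/mol between the separate, relaxed molecules of the two sides, in electronic energy at ωB97X-D/6-311+G(d,p)//B3LYP-D3(BJ)/def2-SVP in the gas phase. The series ends with a reaction energy of -16.2 kcal/mol between the separate, relaxed molecules of the two sides, in electronic energy at ωB97M-V/def2-TZVP//B3LYP-D3(BJ)/def2-SVP in the gas phase.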